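Question: how does the trimethylsilyl group of `COC[C@H](C(C)=O)[Si](C)(C)C` pass from carbon to oxygen to give `COC/C=C(\C)O[Si](C)(C)C`, where on the path does the transition state lie, and how high is the barrier?

Start with the drawn structures. In the labelled reactant `COC[C@H:6]([C:9](C)=[O:3])[Si:5](C)(C)C` the carbon C6 bears four different things: a hydrogen, the methoxymethyl group, the silicon Si5 with its three methyl groups, and the carbonyl carbon C9. C9 in turn carries a methyl group and the doubly bonded oxygen O3. Silicon and oxygen are thus separated by two carbon atoms, C6 and C9. In the product `COC/[CH:6]=[C:9](\C)[O:3][Si:5](C)(C)C` the silicon sits on O3. Reading the two drawings side by side gives the bond changes. Si5-O3 forms. Si5-C6 breaks. C6-C9 rises to a double bond, and C9-O3 drops to a single bond.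

What would one expect from the structures alone? The forecaster reasoned that the lone pairs of O3 could reach Si5 through a cyclic arrangement. It reasoned that silicon accepts a fifth ligand readily, so that the new bond to oxygen should build up while the bond to carbon would still be largely intact. The silicon-carbon bond was expected to let go only afterwards, though within a single passage over one saddle, with no intermediate expected. The forecaster thought that the cyclic arrangement and the distortion at silicon should keep the barrier high enough to call for a thermal rearrangement. The forecaster judged that the saddle should lie midway along the bond changes.

Now follow the path from the reactant end. Two conventions come before any number. For the energies, what follows is electronic energy at B3LYP-D3(BJ)/def2-SVP in the gas phase wherever nothing else is named, with each barrier counted from the minimum at the reactant end of the path. For the bonding, the charges are IAO charges and the bond orders are of Wiberg's kind, in the IAO basis.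

The thing to watch on the way up is the pair of contacts at silicon, the one to oxygen and the one to carbon: at 25% of the stretch of the path in which the bonds change the electronic energy at B3LYP-D3(BJ)/def2-SVP in the gas phase is 22.0 kcal/mol above the minimum at the reactant end of the path, with Si5-O3 at 2.26 Å (bond order 0.17), Si5-C6 at 2.08 Å (0.68).

Next comes the top of the profile. The location first: the transition state comes at 53% of the stretch of the path in which the bonds change. There, at the transition state, Si5-C6 and Si5-O3 are about equally far along. At the summit the calculation gives a barrier in electronic energy above the minimum at the reactant end of the path at B3LYP-D3(BJ)/def2-SVP in the gas phase that comes to 31.8 kcal/mol. A single-point energy on the same geometries yields a barrier in electronic energy above the minimum at the reactant end of the path at ωB97M-V/def2-TZVP//B3LYP-D3(BJ)/def2-SVP in the gas phase that comes to 28.7 kcal/mol.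

Beyond the summit the same two contacts at silicon are again what to look at: at 74% of the stretch of the path in which the bonds change the electronic energy at B3LYP-D3(BJ)/def2-SVP in the gas phase is 25.5 kcal/mol above the minimum at the reactant end of the path, with Si5-O3 at 1.83 Å (bond order 0.60), Si5-C6 at 2.53 Å (0.11).

It remains to settle the four points of the forecast. Regarding the height, the blind forecast of 30.0 kcal/mol for the barrier in electronic energy above the minimum at the reactant end of the path at B3LYP-D3(BJ)/def2-SVP in the gas phase was 1.8 kcal/mol too low, which counts as a hit. Turning to the sequence of the two bonds at silicon: the blind forecast that Si5-O3 would change before Si5-C6 along the path stays open: the calculation does not settle it. The forecast that the transition state would be central holds: judged by how far the bond changes have come, the transition state is central. As to the form of the profile, the forecast that the path would run in one stage holds: along the path the bonds change in one stage.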